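Let me read the drawings before anything else. Here is the first one: `C[Si](C)(C)C[C@@H:6]1[CH:4]=[CH:5][CH2:1][O:7][S@@:9]1=O>>C[Si](C)(C)C/[CH:6]=[CH:4]/[CH:5]=[CH2:1].O=[S:9]=[O:7]`. And here is the second: `CC(=O)c1ccc([C@H:6]2[CH:4]=[CH:5][CH2:1][O:7][S@:9]2=O)cc1>>CC(=O)c1ccc(/[CH:6]=[CH:4]/[CH:5]=[CH2:1])cc1.O=[S:9]=[O:7]`. Each reactant has a ring of six atoms: C6, C4, C5, C1, O7 and S9. I walk around it. C6 holds the group that varies and is bonded to S9. C4 and C5 share the ring double bond. C1 is a methylene carbon bonded to O7. S9 carries its second oxygen. In the first drawing C6 bears a (trimethylsilyl)methyl group, with silicon on the methylene carbon attached to C6. In the second drawing C6 bears a 4-acetylphenyl group, with the acetyl group on the ring carbon opposite the attachment.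

Now the bonds. C6-S9 breaks and C1-O7 breaks in the same step. Sulfur dioxide leaves and a diene remains. I commit to this much: the one change sits directly on an atom that loses a bond.

What would one guess from the structures? The forecaster reasoned that C6 would take on positive character. It reasoned that the carbon-silicon bond would donate strongly to such a centre. The forecaster expected the aryl ring to conjugate with C6 as well, but it thought the acetyl group would blunt that donation. The forecaster expected the (trimethylsilyl)methyl member to have the lower barrier, and it guessed a clear gap.

I need energies now, and energies are given in electronic energy at ωB97M-V/def2-TZVP//B3LYP-D3(BJ)/def2-SVP in the gas phase, unless something else is named, and a barrier is counted from the reactant at its lowest located minimum. The blind forecast that the (trimethylsilyl)methyl member would have the lower barrier does not hold: the barrier in electronic energy above the reactant at its lowest located minimum at ωB97M-V/def2-TZVP//B3LYP-D3(BJ)/def2-SVP in the gas phase for the (trimethylsilyl)methyl member, 26.7 kcal/mol, is higher than that for the 4-acetylphenyl member, 23.9 kcal/mol. On the gap itself, the blind forecast of 2.0 kcal/mol for the gap by which the (trimethylsilyl)methyl member would lie below the other, both barriers taken in electronic energy above the reactant at its lowest located minimum at ωB97M-V/def2-TZVP//B3LYP-D3(BJ)/def2-SVP in the gas phase, came out 4.8 kcal/mol too large. In the calculation, the barrier in electronic energy above the reactant at its lowest located minimum at ωB97M-V/def2-TZVP//B3LYP-D3(BJ)/def2-SVP in the gas phase of the (trimethylsilyl)methyl member lies 2.8 kcal/mol above that of the 4-acetylphenyl member.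

I keep that figure and move on to the two transition states. I fix the terms: charges are IAO charges and bond orders are Wiberg bond orders in the IAO basis, at B3LYP-D3(BJ)/def2-SVP. The group stands on C6. I ask about that atom next. The charge on C6 at the transition state of the 4-acetylphenyl member, -0.19 e, is more negative than that at the transition state of the (trimethylsilyl)methyl member, -0.16 e. Then I go to the other end of C6-S9. The charge on S9 at the transition state of the (trimethylsilyl)methyl member, 1.20 e, is more negative than that at the transition state of the 4-acetylphenyl member, 1.23 e.

That leaves C1-O7 and the evenness of the whole change. The two members are about the same in the mean share of their change in bond order that the two breaking bonds have made, the charge on C1, the charge on O7 and the synchronicity, all at the transition state. Where does each transition state stand on the path? The transition state is central in both members.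

Now the end of the step, with the diene and sulfur dioxide apart. The reaction energy in electronic energy between the separate, relaxed molecules of the two sides at ωB97M-V/def2-TZVP//B3LYP-D3(BJ)/def2-SVP in the gas phase for the 4-acetylphenyl member, 6.2 kcal/mol, and that for the (trimethylsilyl)methyl member, 6.8 kcal/mol, are about the same.

One last pair of barriers remains for me to read. The barrier in electronic energy above the reactant at its lowest located minimum at B3LYP-D3(BJ)/def2-SVP in the gas phase for the 4-acetylphenyl member, 18.1 kcal/mol, is lower than that for the (trimethylsilyl)methyl member, 19.8 kcal/mol.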